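Let us put the step on the board, `C[S:6][O:4][C:9]1([C:7]#[C:5]C2CC2)CCC1>>C[S@@:6](=[O:4])[C:5](C1CC1)=[C:7]=[C:9]1CCC1`, and start with the bonds that have to be made and broken: C5-S6 forms and C9-O4 breaks. The step drawn here, read from left to right, is a [2,3]-sigmatropic rearrangement of a propargylic sulfenate to an allenyl sulfoxide.

Let us read the left side slowly. S6 carries a methyl group and is bonded to O4. O4 stands on C9, a carbon of a four-membered ring, and C9 also holds the alkyne carbon C7. C7 is triply bonded to C5, and C5 carries a three-membered ring. S6 and C5 share no bond on this side. Now the right side. S6 holds its methyl group, O4 and C5. C5-C7 drops to a double bond, C7-C9 rises to a double bond, and O4-S6 rises to a double bond, so C5, C7 and C9 make up an allene chain, with the four-membered ring still on C9.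

The reacting atoms S6, O4, C9, C7 and C5 form a ring of five atoms at the saddle point. We have that saddle point and the minima on both sides as optimised at B3LYP-D3(BJ)/def2-SVP in the gas phase. The two other levels, B3LYP/def2-SVP and B3LYP/6-31G(d), are single points on those structures.

What do we want to ask of them? How high is the barrier at each level? What reaction energy comes with each? And how far, and in which direction, does each single point stand from the level of the geometries?

We agree on one convention: unless something else is named, barriers are counted from the reactant at its lowest located minimum and given in electronic energy, in the gas phase, at B3LYP-D3(BJ)/def2-SVP. We begin with the level of the geometries, where the calculation gives a barrier of 22.7 kcal/mol in electronic energy above the reactant at its lowest located minimum at B3LYP-D3(BJ)/def2-SVP in the gas phase. Our next single point yields a barrier of 24.8 kcal/mol in electronic energy above the reactant at its lowest located minimum at B3LYP/def2-SVP//B3LYP-D3(BJ)/def2-SVP in the gas phase. Changing the basis set for the last one, we arrive at a barrier of 23.7 kcal/mol in electronic energy above the reactant at its lowest located minimum at B3LYP/6-31G(d)//B3LYP-D3(BJ)/def2-SVP in the gas phase.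

Now the two ends of the step, in the same order of levels. For the drawn reaction we write down a reaction energy that comes to 9.4 kcal/mol in electronic energy between the reactant and the product, each at its lowest located minimum at B3LYP-D3(BJ)/def2-SVP in the gas phase. The next single point supplies a reaction energy that comes to 10.2 kcal/mol in electronic energy between the reactant and the product, each at its lowest located minimum at B3LYP/def2-SVP//B3LYP-D3(BJ)/def2-SVP in the gas phase. The last one supplies a reaction energy that comes to 7.5 kcal/mol in electronic energy between the reactant and the product, each at its lowest located minimum at B3LYP/6-31G(d)//B3LYP-D3(BJ)/def2-SVP in the gas phase.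

Back to the saddle point, and to the distance of each single point from the level of the geometries. We keep the same order. For the single point that shares the basis set, going from B3LYP-D3(BJ)/def2-SVP to B3LYP/def2-SVP//B3LYP-D3(BJ)/def2-SVP, in electronic energy in the gas phase, raises the barrier, counted from the reactant at its lowest located minimum, by 2.1 kcal/mol. For the remaining one, going from B3LYP-D3(BJ)/def2-SVP to B3LYP/6-31G(d)//B3LYP-D3(BJ)/def2-SVP, in electronic energy in the gas phase, moves the barrier, counted from the reactant at its lowest located minimum, by 1.0 kcal/mol: the two values count as about the same. Outside that comparison, ωB97M-V/def2-TZVP, which benchmarks usually find more accurate, gives this step a reaction energy of +2.2 kcal/mol on the same geometries. By experiment this kind of rearrangement runs downhill, even where a calculation makes it uphill: in solution, propargylic sulfenates as a rule turn wholly into the allenyl sulfoxides.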